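`C[SiH:8](C)[O:6]/[CH:1]=[CH:4]\[C:9](c1ccc(Cl)cc1)=[O:5]`

Which of the two bonds O5-Si8 and O6-Si8 is made, and which is broken, in `C[SiH:8](C)[O:6]/[CH:1]=[CH:4]\[C:9](c1ccc(Cl)cc1)=[O:5]>>C[SiH:8](C)[O:5]/[C:9](c1ccc(Cl)cc1)=[CH:4]\[CH:1]=[O:6]`?

As drawn, from left to right, this step is a 1,5-shift of a silyl group between the two oxygens of a silyl enol ether of a 1,3-dicarbonyl compound. O5-Si8 forms and O6-Si8 breaks, and these are the only two bonds made or broken outright.

What does the reactant carry at its reacting atoms? Si8 bears two methyl groups and one hydrogen, and its fourth bond runs to O6. O6 is an ether oxygen between Si8 and C1. C1 bears one hydrogen and is double-bonded to C4, which also bears one hydrogen. C4 is single-bonded to C9, a ketone carbon, and C9 carries O5 as its carbonyl oxygen and a phenyl ring with chlorine para to C9. O6 and C9 are drawn cis across the double bond between C1 and C4. The chain O6, C1, C4, C9, O5 joins the two oxygens across five atoms. The molecule is neutral, with no formal charge on any atom.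

What happens to the bonds of that chain? O5-C9 drops to a single bond. C9-C4 rises to a double bond. C4-C1 drops to a single bond. C1-O6 rises to a double bond. The methyl groups and the hydrogen on Si8, the hydrogens on C1 and C4, and the chlorophenyl ring on C9 stay where they are drawn.

What is new in the product? The silyl group stands on O5, now an enol ether oxygen on C9, and C1 is an aldehyde carbon with O6 as its carbonyl oxygen. O5 and C1 are drawn cis across the new double bond between C9 and C4.

Electronic energies in the gas phase, barriers from the reactant at its lowest located minimum; both levels on geometries from B3LYP-D3(BJ)/def2-SVP. +0.3 kcal/mol: by so much this step's barrier moves from B3LYP-D3(BJ)/def2-SVP, 7.4 kcal/mol, to ωB97M-V/def2-TZVP, 7.7 kcal/mol. Of its class 96 steps are computed alike: for them that move has a median of +0.1 kcal/mol, and eight of ten lie between -0.4 kcal/mol and +0.6 kcal/mol: this step lies inside that span. Between B3LYP-D3(BJ)/def2-SVP and ωB97M-V/def2-TZVP the class's median move is small, +0.1 kcal/mol: on a next step of this class computed alike it is the allowance that counts: 0.5 kcal/mol around the barrier at B3LYP-D3(BJ)/def2-SVP with the median added, as in eight of ten or more of these steps. On this step itself 7.4 kcal/mol with the median added gives 7.5 kcal/mol, 0.2 kcal/mol from the 7.7 kcal/mol at ωB97M-V/def2-TZVP: within that allowance; taken as it is, the barrier at B3LYP-D3(BJ)/def2-SVP misses that at ωB97M-V/def2-TZVP by 0.3 kcal/mol; this step is one of the 96 steps counted.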